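`N[O:5][C:6](=O)C[CH2:3]O`

Notes to self, from the drawing. C6 is a carbonyl carbon: it carries a doubly bonded oxygen, O5 and a methylene carbon, and O5 in turn carries an amino group. C3 sits on the other side of that methylene, with a hydroxyl group, H3 and a second hydrogen on it. The step as drawn: `N[O:5][C:6](=O)C[CH2:3]O>>O=[C:6]1C[CH:3]1O.N[OH:5]`. The class of this step gathers steps that start from one molecule, drawn from two public data sets and recomputed alike, in each of which, as here, a carbon-carbon bond forms, a hydrogen-oxygen bond forms, a carbon-hydrogen bond breaks and a carbon-oxygen bond breaks. Of a structure only the changing bonds, and which of them have an atom in common, decide on membership; 10 non-hydrogen atoms is the largest member's size.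

The reactant is one open chain of three carbons, and C3 and C6 are its two ends. H3 goes from C3 to O5: C3-H3 breaks and O5-H3 forms. C6-O5 breaks as well, and O5 departs with its amino group and H3 as hydroxylamine. C3-C6 forms between the two ends of the chain. The other product is a cyclopropanone: the new three-membered ring holds C3, C6 and the methylene carbon, C6 now bears two ring carbons and the carbonyl oxygen, and C3 bears the hydroxyl group and one hydrogen. At the saddle point the reacting atoms C3, C6, O5 and H3 make a ring of four atoms.

On geometries from B3LYP-D3(BJ)/def2-SVP throughout: electronic energies in the gas phase, with barriers from the minimum at the reactant end of the path. At B3LYP/def2-SVP this step's barrier is 98.8 kcal/mol, at B3LYP-D3(BJ)/def2-SVP 98.5 kcal/mol: a move by -0.3 kcal/mol. Over 37 steps of the class, computed alike, that change has a median of -0.8 kcal/mol; its middle eight tenths run from -1.6 kcal/mol to -0.3 kcal/mol: this step lies at the upper edge of that span. The barrier at B3LYP-D3(BJ)/def2-SVP of a next step computed alike is estimated by its barrier at B3LYP/def2-SVP with the class's median added, give or take 0.8 kcal/mol: in the class itself that held for eight of ten or more of the steps. If nothing is added, this step's barrier at B3LYP/def2-SVP is 0.3 kcal/mol off the one at B3LYP-D3(BJ)/def2-SVP; once the median is added the distance is 0.5 kcal/mol (the sum: 98.0 kcal/mol): within the allowance; on this step the median added makes the miss larger, not smaller. The 37 steps counted include this step.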